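The groups on the reacting atoms can be read off the structures as drawn, `C[CH:6]=[N+:5]=[N-:7].C[C:3]1=[CH:9]C1>>C[C@H:6]1[N:5]=[N:7][C@H:9]2C[C@@:3]12C`. C6, the carbon of the diazo unit, bears one methyl group and one hydrogen. C3, one alkene carbon of the partner, bears a methyl group and the ring methylene. C9, the other alkene carbon, bears one hydrogen and that same ring methylene.

As drawn, from left to right, this step is a 1,3-dipolar cycloaddition of a diazo compound to an alkene.

What are the two molecules? On the left stands diazoethane, `C[CH:6]=[N+:5]=[N-:7]`, a chain of C6, N5 and N7. N5 is the central nitrogen and carries the formal positive charge. N7 is the terminal nitrogen, carries the formal negative charge and bears no further group. On the right stands a cyclopropene with a methyl group on one alkene carbon, `C[C:3]1=[CH:9]C1`, a ring of three carbons: C3, C9 and the methylene, with the double bond between C3 and C9.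

Which atoms meet? Two bonds form. C6-C3 forms between the two carbons that carry methyl groups. N7-C9 forms between the terminal nitrogen and the ring carbon that carries a hydrogen. C3 thereby ends up with four carbon neighbours, namely C6, C9, its methyl group and the methylene, and with no hydrogen.

What becomes of the multiple bonds? C6-N5 drops to a single bond, and C3-C9 drops to a single bond. N5-N7 is drawn as a double bond on both sides of the arrow. The formal charges of the diazo unit are gone from the drawn product.

What does the product look like? It is `C[C@H:6]1[N:5]=[N:7][C@H:9]2C[C@:3]21C`, a bicyclic molecule. The ring of three carbons stays, and the chain of C6, N5 and N7 now spans C3 and C9, so a second ring shares those two carbons with the old one. The two methyl groups stand on the neighbouring carbons C6 and C3, and the drawing defines the configuration at C6, C9 and C3.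

What happens at the saddle point between these two ends? There the reacting atoms C6, N5, N7, C9 and C3 form a ring of five atoms. How far have the two new bonds come at that point?

At B3LYP-D3(BJ)/def2-SVP in the gas phase: electronic energies, counted from the complex of the two partners; a bond's progress is the share made of its change in Wiberg bond order between the path's two ends. 11.1 kcal/mol up to the saddle point, -54.0 kcal/mol from end to end of the path. At the saddle point C6-C3 measures 2.31 Å (bond order 0.26) and N7-C9 measures 2.41 Å (bond order 0.22). At the saddle point the two forming bonds have come 24% of their way on the mean; its class, 657 steps computed alike, has a median of 34%, with eight of ten from 27% to 39%: this step lies under the lower end of that span. Of these steps the half with a reaction energy of -23.3 kcal/mol or under has its saddle points at a median of 32%, the other half at 37%: in this class the bonds have come less far at the saddle points of the more downhill steps; this step is of the more downhill half. Three classes, computed alike and ordered by their median reaction energies, each with that median and, behind it, the median of how far the bonds have come at its saddle points: 45 steps of the kind an addition of a singlet carbene to an alkyne (a cyclopropene forms): -66.8 kcal/mol, 26%; this step's own class, 657 steps: -23.3 kcal/mol, 34%; 409 steps of the kind a retro-hetero-Diels-Alder loss of carbon dioxide from a 3,6-dihydro-2-pyranone to a diene: -0.4 kcal/mol, 53%. Eight of ten or more of the steps of this step's class keep within 7 points of its median; allow for as much on a next step of the class; less far the more downhill that next step is. For steps of this kind the more reliable ωB97M-V/def2-TZVP puts the reaction energy about 8 kcal/mol lower than B3LYP-D3(BJ)/def2-SVP does, which would make it about -62 kcal/mol for this step. At ωB97M-V/def2-TZVP the median reaction energy for this step's class would be about -31 kcal/mol in place of -23.3 kcal/mol.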